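Seen from the structures alone, `N#Cc1cccc(-[c:5]2[n:2][n:4](C3CC3)[c:7](=O)[o:8]2)c1>>N#Cc1cccc([C:5]#[N+:2][N-:4]C2CC2)c1.O=[C:7]=[O:8]` is a five-membered ring coming apart into two molecules. The step drawn here, read from left to right, is a loss of carbon dioxide from a 1,3,4-oxadiazol-2(3H)-one to a nitrile imine. The ring runs C5, N2, N4, C7, O8 and back to C5. C5 carries an aryl ring with a cyano group in the meta position, N4 carries a cyclopropyl group, and C7 bears the exocyclic carbonyl oxygen. Two ring bonds are drawn as breaking, C5-O8 and N4-C7, and no new bond forms. On the right-hand side C5 is triply bonded to N2, N2 bears the formal positive charge and N4 the formal negative charge, while C7 and O8 have left as carbon dioxide.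

The forecaster pictured both ring bonds stretching in one event while the pi electrons would redistribute. Breaking C5-O8 should place positive character on C5. The forecaster reasoned that conjugation with the aryl ring would ease that character, and it reasoned that growing triple-bond character toward N2 would ease it too. The oxygen heading for carbon dioxide should be a good acceptor of the electron pair. Breaking N4-C7 would instead require N4 to carry the negative end of the dipole. The forecaster judged that the cyclopropyl group would tolerate this charge, but it thought the group would give no strong stabilisation. N4-C7 should therefore lag somewhat behind C5-O8. At the transition state the forecaster expected C5-O8 to be the longer of the two, with N4-C7 a bit shorter. The electronic profile was thought to be uphill even though one molecule would become two. The forecaster argued that the triple bond and the carbon dioxide pattern would have to be close to complete before the fragments part. The transition state should thus lie late on the path. The forecaster concluded that the same uphill profile would push the barrier up.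

Now the energy. For what comes next, unless something else is named, barriers are counted from the reactant at its lowest located minimum and given in electronic energy with zero-point energy, in the gas phase, at ωB97M-V/def2-TZVP//B3LYP-D3(BJ)/def2-SVP. The computed climb comes to a barrier of 59.9 kcal/mol at ωB97M-V/def2-TZVP//B3LYP-D3(BJ)/def2-SVP in the gas phase, in electronic energy with zero-point energy, above the reactant at its lowest located minimum. The blind forecast of 38.0 kcal/mol for the barrier in electronic energy with zero-point energy above the reactant at its lowest located minimum at ωB97M-V/def2-TZVP//B3LYP-D3(BJ)/def2-SVP in the gas phase proved 21.9 kcal/mol too low.

Next comes the geometry, one ring bond at a time. The path has a single stage. The carbon-oxygen ring bond on the aryl side shows a C5-O8 distance of 1.36 Å at the reactant end of the path and then a C5-O8 distance of 2.44 Å at the transition state. The forecast of 2.02 Å for C5-O8 proved 0.42 Å too short. Along the same path the ring bond from N4 to the carbonyl carbon shows an N4-C7 distance of 1.38 Å at the reactant end of the path and then an N4-C7 distance of 1.69 Å at the transition state. The forecast of 1.86 Å for N4-C7 proved 0.17 Å too long.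

How far have the bonds come in electronic terms? Bond orders carry that question, and the charges are IAO charges and the bond orders are of Wiberg's kind, in the IAO basis, at B3LYP-D3(BJ)/def2-SVP. The two breaking ring bonds show a bond order of 0.12 for C5-O8 at the transition state and a bond order of 0.58 for N4-C7. The bonds that remain show a bond order of 2.18 for C5-N2, a bond order of 1.59 for C7-O8 and a bond order of 1.29 for N2-N4. The timing of the two breaking bonds comes out as a synchronicity of 0.72 at the transition state. Along the path C5-O8 changes before N4-C7. C5-O8 has covered 88% of the way to its product bond order at the transition state, and N4-C7 has covered 50% of the way to its product bond order. On average the two breaking bonds stand at 69% of their change in bond order. The blind forecast that the transition state would be late holds: the transition state is late.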